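In the azide `C=CC[N:4]=[N+:5]=[N-:6]` the allyl group sits on N4, and N6 at the other end of the nitrogen chain carries no substituent. In the alkyne `COC[C:1]#[CH:2]` the methoxymethyl group sits on C1, and C2 carries a hydrogen. The step as drawn is `C=CC[N:4]=[N+:5]=[N-:6].COC[C:1]#[CH:2]>>C=CC[n:4]1[n:5][n:6][cH:2][c:1]1COC`. Two bonds form, N4-C1 and N6-C2. In the product `C=CC[n:4]1[n:5][n:6][cH:2][c:1]1COC` a ring of five atoms holds N4, N5, N6, C2 and C1, and the allyl and methoxymethyl groups stand on the neighbouring atoms N4 and C1.

The step drawn here, read from left to right, is a 1,3-dipolar cycloaddition of an azide to an alkyne.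

The forecaster judged that the allyl group would do little electronically. It reasoned that the methoxymethyl group would neither strongly activate nor deactivate the alkyne. The forecaster expected a barrier typical of an unactivated azide and alkyne, because both partners would lose pi bonding with no strong matching between them. It expected the adjacent groups to push the barrier slightly higher in this orientation. The forecaster expected the exchange of two pi bonds for two new sigma bonds to be strongly exothermic. The gain of an aromatic ring should add to that release.

The setting, unless another is named: electronic energy, ωB97M-V/def2-TZVP//B3LYP-D3(BJ)/def2-SVP, the gas phase, with a barrier measured from the separated molecules.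

The calculation places the saddle point at a barrier of 16.3 kcal/mol above the separated molecules, in electronic energy at ωB97M-V/def2-TZVP//B3LYP-D3(BJ)/def2-SVP in the gas phase. On the height of this climb, the blind forecast of 27.0 kcal/mol for the barrier in electronic energy above the separated molecules at ωB97M-V/def2-TZVP//B3LYP-D3(BJ)/def2-SVP in the gas phase came out 10.7 kcal/mol too high.

The same saddle point can be read at other levels, and on the geometries optimised at B3LYP-D3(BJ)/def2-SVP, the saddle point's and those of the minima on both sides, the barrier in electronic energy above the separated molecules in the gas phase comes to 9.3 kcal/mol at B3LYP-D3(BJ)/def2-SVP, 15.0 kcal/mol at B3LYP-D3(BJ)/def2-TZVP, 18.5 kcal/mol at M06-2X/def2-TZVP, 13.1 kcal/mol at ωB97X-D/def2-SVP and 16.3 kcal/mol at ωB97M-V/def2-TZVP. Counted against the geometry's own level, one comparison keeps the functional: in electronic energy in the gas phase, the change from B3LYP-D3(BJ)/def2-SVP to B3LYP-D3(BJ)/def2-TZVP//B3LYP-D3(BJ)/def2-SVP raises the barrier, counted from the separated molecules, by 5.7 kcal/mol. A second comparison keeps the basis set: in electronic energy in the gas phase, the change from B3LYP-D3(BJ)/def2-SVP to ωB97X-D/def2-SVP//B3LYP-D3(BJ)/def2-SVP raises the barrier, counted from the separated molecules, by 3.8 kcal/mol. A third changes both: in electronic energy in the gas phase, the change from B3LYP-D3(BJ)/def2-SVP to M06-2X/def2-TZVP//B3LYP-D3(BJ)/def2-SVP raises the barrier, counted from the separated molecules, by 9.2 kcal/mol.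

The path ends at a reaction energy of -74.0 kcal/mol between the minima at the two ends of the path, in electronic energy at ωB97M-V/def2-TZVP//B3LYP-D3(BJ)/def2-SVP in the gas phase. The geometry's own level gives a reaction energy of -72.3 kcal/mol between the minima at the two ends of the path, in electronic energy at B3LYP-D3(BJ)/def2-SVP in the gas phase. The separated molecules give a reaction energy of -77.9 kcal/mol between the separate, relaxed molecules of the two sides, in electronic energy at ωB97M-V/def2-TZVP//B3LYP-D3(BJ)/def2-SVP in the gas phase. The blind forecast of -61.0 kcal/mol for the reaction energy in electronic energy between the separate, relaxed molecules of the two sides at ωB97M-V/def2-TZVP//B3LYP-D3(BJ)/def2-SVP in the gas phase came out 16.9 kcal/mol too high.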